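`C[O:8][C:7][O:6]C.CN(C)C(=O)[C:1](C)=[CH2:2]`

C7 in `C[O:8][C:7][O:6]C` carries two methoxy groups, bound through O6 and O8. In `CN(C)C(=O)[C:1](C)=[CH2:2]`, C1 bears a methyl group and the dimethylamide group, and C2 is a methylene end joined to C1 by the double bond. The step as drawn is `C[O:8][C:7][O:6]C.CN(C)C(=O)[C:1](C)=[CH2:2]>>CN(C)C(=O)[C@@:1]1(C)[C@:7]([O:8]C)([O:6]C)[CH2:2]1`. The step drawn here, read from left to right, is an addition of a singlet carbene to an alkene (cyclopropanation). Bonds C7-C2 and C7-C1 form, and C2-C1 drops to a single bond. The drawn product holds a three-membered ring.

From the structures one would expect the lone pairs on O6 and O8 to push density into the empty p orbital of C7, which should make the carbene nucleophilic. The forecaster reasoned that the amide carbonyl would withdraw from C1, so a nucleophile should attack C2 while the negative charge would sit on C1. C7-C2 should therefore change before C7-C1, which would still be long at the transition state. The forecaster reasoned that the methoxy groups would stabilize the positive charge on C7 as well. It expected a zwitterion-like region behind a single transition state, and C7 should swing over to C1 only afterwards, so the path would run in two stages. The forecaster reasoned that a carbene this electron-rich and an alkene this electron-poor would set the height of the barrier, and it expected an early transition state with only the first bond partly formed.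

The level is B3LYP-D3(BJ)/def2-SVP in the gas phase and the energies are given in electronic energy, unless something else is named; a barrier is counted from the complex of the two partners. For the bonds, the charges are IAO charges and the bond orders are of Wiberg's kind, in the IAO basis.

Where does the transition state lie? The transition state lies at 33% of the stretch of the path in which the bonds change. For C7 and its two partners C2 and C1, at 33% of the stretch of the path in which the bonds change the electronic energy at B3LYP-D3(BJ)/def2-SVP in the gas phase is 9.5 kcal/mol above the complex of the two partners, with C7-C2 at 2.01 Å (bond order 0.45), C7-C1 at 2.71 Å (0.22).

How high does the path climb? The climb comes out as a barrier of 16.0 kcal/mol in electronic energy above the complex of the two partners at ωB97M-V/def2-TZVP//B3LYP-D3(BJ)/def2-SVP in the gas phase. Beside it stands a barrier of 9.5 kcal/mol in electronic energy above the complex of the two partners at B3LYP-D3(BJ)/def2-SVP in the gas phase. The blind forecast of 10.0 kcal/mol for the barrier in electronic energy above the complex of the two partners at B3LYP-D3(BJ)/def2-SVP in the gas phase lies 0.5 kcal/mol over the calculated value and counts as a hit. The blind forecast that the transition state would be early holds: the two forming bonds have made 35% of their change in bond order at the transition state, on average: by that measure (under 40% early, over 60% late) it is early; where it lies on the way, in per cent of the stretch, is another measure.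

Do C7-C2 and C7-C1 change together or one after the other? The blind forecast that C7-C2 would change before C7-C1 along the path holds: along the path C7-C1 lags behind C7-C2. In numbers, C7-C2 reaches half of its change at 34% of the stretch of the path in which the bonds change, and C7-C1 reaches half of its change at 76% of that stretch.

What shape does the path take as a whole? The blind forecast that the path would run in two stages holds: the path runs in two stages through a single transition state, with no minimum between them.

Back to C7-C2 and C7-C1: at 99% of the stretch of the path in which the bonds change the electronic energy at B3LYP-D3(BJ)/def2-SVP in the gas phase is 18.4 kcal/mol below the complex of the two partners, with C7-C2 at 1.47 Å (bond order 0.99), C7-C1 at 1.66 Å (0.78). At 99% of that stretch the path is not yet at its end: the energy there lies 15.9 kcal/mol above the minimum at the product end of the path. The calculation gives a reaction energy in electronic energy between the minima at the two ends of the path at B3LYP-D3(BJ)/def2-SVP in the gas phase that comes to -34.3 kcal/mol.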